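`[N-:5]=[N+:2]=[O:4].O=C(OCc1ccccc1)[CH:9]=[CH2:7]`

The benzyl ester group sits directly on one reacting carbon, C9, and the other alkene carbon, C7, is a bare methylene end, as the drawing shows: `[N-:5]=[N+:2]=[O:4].O=C(OCc1ccccc1)[CH:9]=[CH2:7]>>O=C(OCc1ccccc1)[C@H:9]1[N:5]=[N:2][O:4][CH2:7]1`. The step drawn here, read from left to right, is a 1,3-dipolar cycloaddition of nitrous oxide to an alkene. One partner is a chain of three atoms, N5, N2 and O4, with N2 in the middle. It is drawn with a formal plus charge on N2 and a formal minus charge on N5, and it carries no other atoms. The other partner is benzyl acrylate. C9 bears one hydrogen and the carbonyl carbon of the ester, C7 bears two hydrogens, and C7-C9 is the double bond. The benzyl group stands on the singly bonded oxygen of the ester, with the carbonyl carbon between that oxygen and C9. Two bonds form. O4-C7 joins the oxygen end of the chain to the methylene end of the alkene, and N5-C9 joins the nitrogen end to the carbon that bears the ester. O4-N2 drops to a single bond, and C7-C9 drops to a single bond. The product is drawn as a neutral ring of five atoms, and C9 is drawn in it as a stereocentre with one configuration. At the saddle point the ester carbonyl is s-cis: its oxygen lies on the same side of its bond to C9 as the double bond C7-C9. As its zero a barrier has the separated molecules; a solvent model enters by single points alone, on the geometries optimised in the gas phase; all barriers rest on electronic energies from B3LYP-D3(BJ)/def2-SVP. This step's barrier is 23.2 kcal/mol in a conductor-like polarizable continuum model of acetonitrile and 21.3 kcal/mol in the SMD (solvation model based on density) continuum model of acetonitrile; that makes a shift of -1.9 kcal/mol. Among the steps counted for the class, 284 in all, the shift of the barrier has -1.5 kcal/mol as its median and -1.9 kcal/mol to -1.2 kcal/mol as the span of eight in ten; this step, itself counted, lies at the lower edge of that span. Should a further step of the class come up, the estimate of the barrier in the SMD model of acetonitrile is the value in the conductor-like model of acetonitrile less 1.5 kcal/mol, in most cases within 0.4 kcal/mol, the span's greatest distance from the median; the margin is as wide as the shift scatters in the class and says nothing of a model's accuracy. For the step at hand, 23.2 kcal/mol less 1.5 kcal/mol gives 21.7 kcal/mol; computed in the SMD model of acetonitrile, the barrier is 21.3 kcal/mol; the gap, 0.4 kcal/mol, lies inside the margin; the barrier in the conductor-like model of acetonitrile, left as it is, lies 1.9 kcal/mol from the value computed in the SMD model of acetonitrile.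

How often such an estimate holds was counted on some computed cases of the class; for further cases it may hold less often.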